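`c1ccc([C:1](=[O:3])[N-:5][N+:9]#[C:7]c2cccnc2)cc1`

What is the barrier for closing this ring, and how much room should I leave on a next step of the same class?

Let us begin with the groups. A phenyl ring sits on the carbonyl carbon C1, and a pyridine ring sits on C7, with one ring carbon lying between the point of attachment and the ring nitrogen. Here is the reaction as drawn: `c1ccc([C:1](=[O:3])[N-:5][N+:9]#[C:7]c2cccnc2)cc1>>c1ccc(-[c:1]2[o:3][c:7](-c3cccnc3)[n:9][n:5]2)cc1`. As drawn, from left to right, this step is a ring closure of an N-acyl nitrile imine to a 1,3,4-oxadiazole.

Now read the reactant along its chain of atoms. O3 is double-bonded to C1, C1 is single-bonded to N5, N5 is single-bonded to N9, and N9 is triple-bonded to C7. N5 carries a formal negative charge and N9 a formal positive charge, so the molecule is neutral overall, with the two opposite charges on neighbouring nitrogens. C1 bears the phenyl ring, O3 and N5, while C7 bears the pyridine ring and N9. O3 stands at one end of this five-atom chain and C7 at the other, and neither end carries a hydrogen.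

Closing the chain takes one new bond, C7-O3. Write the product's ring with localised bonds and the other changes can be read directly: C1-O3 drops to a single bond, N5-C1 rises to a double bond, and C7-N9 passes from a triple bond to a double bond. The product is a five-membered ring with O3 bridging two carbons, a phenyl ring on one of them and a pyridine ring on the other, and it carries no formal charges.

Barriers from the reactant at its lowest located minimum, in electronic energy, in the gas phase, on geometries optimised at B3LYP-D3(BJ)/def2-SVP. This step's barrier is 7.3 kcal/mol at B3LYP/def2-SVP and 6.1 kcal/mol at B3LYP-D3(BJ)/def2-SVP: it moves by -1.2 kcal/mol. Of its class 44 steps are computed alike: for them that move has a median of -1.2 kcal/mol, and eight of ten lie between -1.3 kcal/mol and -0.9 kcal/mol: this step lies inside that span. In eight of ten or more of these steps the class's median, added to the barrier at B3LYP/def2-SVP, gave the barrier at B3LYP-D3(BJ)/def2-SVP to within 0.3 kcal/mol: on a next step of the class computed alike allow for that much. Tried on this step: 6.1 kcal/mol expected, 6.1 kcal/mol found at B3LYP-D3(BJ)/def2-SVP: off by 0.0 kcal/mol, inside the allowance.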